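`C[C:5]1=[C:3](Br)[C@@:8]2(F)[C:4](=O)[O:10][C@@H:9]1[CH:7]=[CH:2]2`

Let us start at the board with what hangs on the atoms that matter. C8 carries a fluorine and is bonded to the carbonyl carbon C4, and its neighbour C3 carries the bromine. C9 carries a hydrogen and the ring oxygen O10, and its neighbour C5 carries the methyl group. The drawn double bond C7-C2 links C9 to C8 on one side, the drawn double bond C5-C3 links them on the other, and C4 with O10 forms the third link. We write the step out: `C[C:5]1=[C:3](Br)[C@@:8]2(F)[C:4](=O)[O:10][C@@H:9]1[CH:7]=[CH:2]2>>O=[C:4]=[O:10].C[c:5]1[cH:9][cH:7][cH:2][c:8](F)[c:3]1Br`. As drawn, from left to right, this step is a retro-Diels-Alder loss of carbon dioxide from the bicyclic adduct of a 2-pyrone and an alkyne.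

Two bonds break, C8-C4 and C9-O10. C4 leaves with O10 as carbon dioxide, and the six carbons C2, C3, C5, C7, C8 and C9 remain as the ring of the product, which keeps the fluorine, the bromine and the methyl group.

Now to what the forecaster made of these structures. The forecaster expected a large driving force from the new arene ring and the release of carbon dioxide. It reasoned that so strong a driving force should place the transition state early, toward the reactant. The forecaster judged the carbon-carbon bond weaker than the carbon-oxygen bond. It concluded that C8-C4 should lengthen first, while C9-O10 should lag and catch up as the carbon dioxide departs. The forecaster assumed that a partly broken lactone would have no barrier to finishing the expulsion, so the path should cross a single saddle in one stage with no intermediate. It judged that the new ring should lower the barrier, but breaking a carbon-carbon bond at a quaternary centre should still cost energy.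

Now we turn to the calculation. Unless something else is named, an energy here is an electronic energy at B3LYP-D3(BJ)/def2-SVP in the gas phase, and a barrier is counted from the minimum at the reactant end of the path. The bond orders are of Wiberg's kind, in the IAO basis.

We put our finger on C8-C4 and C9-O10: at 4% of the stretch of the path in which the bonds change the electronic energy at B3LYP-D3(BJ)/def2-SVP in the gas phase is 4.7 kcal/mol above the minimum at the reactant end of the path, with C8-C4 at 1.59 Å (bond order 0.83), C9-O10 at 1.60 Å (0.80).

Where on the path does the transition state lie? The transition state comes at 35% of the stretch of the path in which the bonds change. The blind forecast that the transition state would be early holds: the two breaking bonds have made 39% of their change in bond order at the transition state, on average: by that measure (under 40% early, over 60% late) it is early; where it lies on the way, in per cent of the stretch, is another measure.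

For the height of this saddle we have a barrier of 19.5 kcal/mol in electronic energy above the minimum at the reactant end of the path at ωB97M-V/def2-TZVP//B3LYP-D3(BJ)/def2-SVP in the gas phase. Beside it stands a barrier of 14.5 kcal/mol in electronic energy above the minimum at the reactant end of the path at B3LYP-D3(BJ)/def2-SVP in the gas phase. The blind forecast of 27.0 kcal/mol for the barrier in electronic energy above the minimum at the reactant end of the path at B3LYP-D3(BJ)/def2-SVP in the gas phase lies 12.5 kcal/mol over the calculated value.

Do C8-C4 and C9-O10 change together or one after the other? C9-O10 is further along than C8-C4 at the transition state. C8-C4 reaches half of its change at 50% of the stretch of the path in which the bonds change, and C9-O10 reaches half of its change at 36% of that stretch. The blind forecast that C8-C4 would change before C9-O10 along the path has the numbers leaning against it: they put C9-O10 ahead, though not by enough on every measure for a firm call.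

And the shape of the path as a whole? The forecast that the path would run in one stage holds: the path has a single stage.

Now back to C8-C4 and C9-O10: at 73% of the stretch of the path in which the bonds change the electronic energy at B3LYP-D3(BJ)/def2-SVP in the gas phase is 5.3 kcal/mol below the minimum at the reactant end of the path, with C8-C4 at 2.12 Å (bond order 0.19), C9-O10 at 2.18 Å (0.09). At 73% of that stretch the path is not yet at its end: the energy there lies 49.8 kcal/mol above the minimum at the product end of the path. The step has a reaction energy in electronic energy between the minima at the two ends of the path at B3LYP-D3(BJ)/def2-SVP in the gas phase that comes to -55.1 kcal/mol.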